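Question: which bonds does this step change between its labelled atoms, and where does the step lie within its class?

In `CC(C)(C)[C:2]1=[C:7](C(F)(F)F)[O:8][C:9](=[O:5])[C:10]1=[O:1]`, a tert-butyl group sits on C2 and a trifluoromethyl group on C7, and these two carbons are joined by the ring's double bond. O8 stands next to C7 in the ring, and it links C7 to C9. C9 carries O5 as a carbonyl oxygen, and its neighbour C10 carries O1 in the same way. The ring has five atoms: C2, C7, O8, C9 and C10.

As drawn, the reaction is `CC(C)(C)[C:2]1=[C:7](C(F)(F)F)[O:8][C:9](=[O:5])[C:10]1=[O:1]>>CC(C)(C)[C:2]([C:7](C(F)(F)F)=[O:8])=[C:10]=[O:1].[C-:9]#[O+:5]`.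

As drawn, from left to right, this step is a loss of carbon monoxide from a furan-2,3-dione to an alpha-oxoketene.

The product side holds two molecules. The alpha-oxoketene `CC(C)(C)[C:2](=[C:10]=[O:1])[C:7](=[O:8])C(F)(F)F` is open-chain: C2 carries the tert-butyl group and the carbonyl carbon C7, which bears the trifluoromethyl group and O8. Carbon monoxide `[C-:9]#[O+:5]` consists of C9 and O5 alone, with a formal negative charge on C9 and a formal positive charge on O5.

Two bonds break, O8-C9 and C9-C10, and these are the two bonds that tie C9 into the ring. O8-C7 rises to a double bond, which makes O8 a carbonyl oxygen. C2-C7 drops to a single bond. C10-C2 rises to a double bond, and C10 then has two double bonds, one to C2 and one to O1. C9-O5, drawn double in the reactant, is drawn triple in carbon monoxide.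

A reaction energy is the difference between the separate, relaxed molecules of the two sides; electronic energies in the gas phase are used throughout; both levels are run on one set of geometries, from B3LYP-D3(BJ)/def2-SVP.

The reaction energy of this step is 15.4 kcal/mol at B3LYP-D3(BJ)/def2-SVP, 6.7 kcal/mol at B3LYP-D3(BJ)/def2-TZVP; that is a shift of -8.7 kcal/mol.

Within the class, over 350 counted steps, the shift has its median at -6.6 kcal/mol; -7.7 kcal/mol to -6.1 kcal/mol holds eight of ten; among those counted, this step lies under that span.

Given a further step of the class, the estimate of the reaction energy at B3LYP-D3(BJ)/def2-TZVP is the value at B3LYP-D3(BJ)/def2-SVP less 6.6 kcal/mol, usually to within 1.1 kcal/mol, as far as that span reaches from the median; what the margin covers is the shift's spread among the counted steps, not the error of either level.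

For this step the rule yields 15.4 kcal/mol less 6.6 kcal/mol, that is 8.8 kcal/mol; at B3LYP-D3(BJ)/def2-TZVP the calculation gives 6.7 kcal/mol, a gap of 2.1 kcal/mol, outside the margin.

How often such an estimate holds was counted on some computed cases of the class; for further cases it may hold less often.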